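In `[BH3-:1][NH3+:7].CC(C)C[C:4](C(F)F)=[O:9]>>[BH2:1][NH2:7].CC(C)C[C@@H:4](C(F)F)[OH:9]`, H7-N7 and B1-H1 break, and H7-O9 and H1-C4 form: two hydrogens pass from one molecule to the other. The molecule that gives them up is ammonia borane, drawn with a formal negative charge on B1 and a formal positive charge on N7, the two atoms joined by a single bond. H1 is one of three hydrogens on B1, and H7 is one of three hydrogens on N7. The other molecule is a ketone, with C4 as its carbonyl carbon and O9 as its carbonyl oxygen. C4 carries two carbon groups: a difluoromethyl group, whose carbon bears two fluorine atoms, and an isobutyl group, attached through its methylene carbon. In the products the ketone has become a secondary alcohol: C4-O9 drops to a single bond, C4 now bears the former H1 and is a stereocentre, drawn as one of its two mirror forms, and O9 bears the former H7 as a hydroxyl group. The other product is aminoborane, with B1 and N7 each bearing two hydrogens and both uncharged as drawn. The numbers of 41 reactions of our own computing, each, as drawn, a transfer of two hydrogens from an amine borane to a carbonyl group, stand together on a card (a summary in numbers, counted over reactions of one class) of this reaction's class; without exception they pair ammonia borane with an aldehyde whose formyl group stands on a saturated carbon, or a ketone, or an amine borane with formaldehyde, an aldehyde whose formyl group stands on a saturated carbon, or a ketone; each holds 8 to 11 non-hydrogen atoms in all. A barrier counts from the separated molecules; all energies are electronic, at ωB97M-V/def2-TZVP//B3LYP-D3(BJ)/def2-SVP in the gas phase. Half of the card's barriers lie under 3.4 kcal/mol, half over it; the middle eight tenths reach from 1.3 kcal/mol to 7.8 kcal/mol. As an estimate for a member left out, the median of the others has a mean absolute error of 2.3 kcal/mol; for 46% of the members it lies within two kcal/mol. Left out in its turn, this reaction is given 3.6 kcal/mol. Computed for this reaction itself, the barrier is 2.8 kcal/mol. The range of eight in ten of the card's barriers has this one inside it. Estimate and calculation lie 0.8 kcal/mol apart, the estimate too high; on the mean the card errs by 2.3 kcal/mol, so this miss is the smaller. At the saddle point, H7-O9 measures 1.31 Å to 1.44 Å in eight of ten of the card's reactions, 1.38 Å by the card's estimate and 1.41 Å in the calculation; H1-C4 measures 1.37 Å to 1.42 Å in eight of ten of the card's reactions, 1.40 Å by the card's estimate and 1.40 Å in the calculation; H7-N7 measures 1.11 Å to 1.18 Å in eight of ten of the card's reactions, 1.14 Å by the card's estimate and 1.13 Å in the calculation; B1-H1 measures 1.35 Å to 1.38 Å in eight of ten of the card's reactions, 1.36 Å by the card's estimate and 1.36 Å in the calculation.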